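The forecaster could see the drawn structures, the bonds that change, the level and what was asked. It could see no number from the calculation: no energy, no length, no bond order. The step as drawn is `Fc1cccc(-c2ccc[n:1]c2)c1.[CH2:8]1[O:6][O:7]1>>Fc1cccc(-c2ccc[n+:1]([O-:6])c2)c1.[CH2:8]=[O:7]`. As drawn, from left to right, this step is an oxidation of a pyridine at nitrogen to its N-oxide by a dioxirane. Partner A is `Fc1cccc(-c2ccc[n:1]c2)c1`, which bears N1, and partner B is `[CH2:8]1[O:6][O:7]1`, which bears O6, O7 and C8. Partner A has two six-membered rings joined by one bond, one of them holding a nitrogen and the other a fluorine. Partner B is a three-membered ring of one carbon and two oxygens. One bond forms and two break: N1-O6 forms, while O6-O7 and O6-C8 break. On the product side N1 bears O6, with a positive formal charge on the nitrogen and a negative one on the oxygen. O7 and C8 remain joined in the second product. O7-C8 rises to a double bond.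

From these structures the forecaster reasoned that N1 would attack O6 and push O7 away. It thought the ring would be reactive and the oxygen-oxygen bond weak, and it expected the barrier above the complex of the two partners to reflect that. The forecaster assumed that the new bond would still be long at the saddle point. It reasoned that the oxygen-oxygen bond should already be stretched there, and that the strongly downhill product side should hold the new bond back from the midpoint. The forecaster concluded that those two lengths would place the transition state in the central part of the path.

That leaves three things for the calculation: the height of the barrier, the lengths at the saddle point and the look of the transition state. The height comes first. Energies are given in electronic energy at B3LYP-D3(BJ)/def2-SVP in the gas phase and a barrier is counted from the complex of the two partners, unless something else is named. The climb comes out as a barrier of 16.7 kcal/mol at B3LYP-D3(BJ)/def2-SVP in the gas phase, in electronic energy, above the complex of the two partners. The blind forecast of 13.0 kcal/mol for the barrier in electronic energy above the complex of the two partners at B3LYP-D3(BJ)/def2-SVP in the gas phase turned out 3.7 kcal/mol too low. Past the saddle point the step ends with a -38.5 kcal/mol reaction energy at B3LYP-D3(BJ)/def2-SVP in the gas phase, in electronic energy, between the minima at the two ends of the path.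

Where does the energy of the climb go? The electronic distortion energy of partner B at B3LYP-D3(BJ)/def2-SVP in the gas phase, 33.0 kcal/mol, is larger than that of partner A, 1.6 kcal/mol. Against that stands an electronic interaction energy of -24.4 kcal/mol between the two distorted partners at the transition state at B3LYP-D3(BJ)/def2-SVP in the gas phase. A look at the orbitals of the two partners comes next. Partner A has the HOMO of partner A at -6.7 eV and the LUMO of partner A at -1.5 eV. Partner B has the HOMO of partner B at -7.6 eV and the LUMO of partner B at -0.8 eV. The gap from the HOMO of partner B to the LUMO of partner A, 6.2 eV, is larger than the gap from the HOMO of partner A to the LUMO of partner B, 5.9 eV.

On to the geometry, bond by bond. The new bond ends up as N1-O6 measuring 1.28 Å at the product end of the path, and the saddle point has N1-O6 measuring 1.77 Å at the transition state. The forecast of 2.00 Å for N1-O6 turned out 0.23 Å too long. The oxygen-oxygen bond of the ring starts from O6-O7 measuring 1.49 Å at the reactant end of the path and reaches O6-O7 measuring 1.95 Å at the transition state. The forecast of 1.85 Å for O6-O7 turned out 0.10 Å too short, which counts as a hit. The remaining ring bond to O6 runs from O6-C8 measuring 1.38 Å at the reactant end of the path to O6-C8 measuring 1.45 Å at the transition state.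

What remains is the look of the transition state. By bond order is meant the Wiberg bond order in the IAO basis, by charge the IAO charge. The optimised saddle point has N1-O6 with a bond order of 0.51 at the transition state, O6-O7 with a bond order of 0.44 and O6-C8 with a bond order of 0.84. Alongside them stands O7-C8 with a bond order of 1.19. Electrons move between the partners as well: partner A has given up 0.48 e of charge at the transition state, and partner B has taken up 0.48 e of charge at the transition state. The motion over the saddle point is one a single imaginary frequency of 456i cm-1 describes. N1-O6 makes up 49% of the stretching of the three forming and breaking bonds in the imaginary mode, and O6-O7 makes up 40% of the stretching of the three forming and breaking bonds in the imaginary mode. Along the path the bonds change in one stage, and along the path O6-C8 lags behind O6-O7. N1-O6 has covered 41% of the way to its product bond order at the transition state. O6-O7 has covered 56% of the way to its product bond order. O6-C8 has covered 14% of the way to its product bond order. On average the three forming and breaking bonds stand at 37% of their change in bond order. The blind forecast that the transition state would be central does not hold: the saddle point is early. On the same geometries the more reliable ωB97M-V/def2-TZVP gives this step a reaction energy of -31.5 kcal/mol.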